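On the left of `Br[C:3]([CH:5]=[C:9]=[O:1])=[O:6].[CH2:10]=[O:7]>>Br[C:3]1=[CH:5][C:9](=[O:1])[O:7][CH2:10][O:6]1`, C3 bears a bromine atom and the carbonyl oxygen O6, and the neighbouring C5 bears one hydrogen and links C3 to the ketene carbon C9, which carries O1; C10 bears two hydrogens and O7. As drawn, from left to right, this step is a [4+2] cycloaddition of an alpha-oxoketene with a carbonyl compound to a 1,3-dioxin-4-one. One reactant, `[O:1]=[C:9]=[CH:5][C:3](=[O:6])Br`, is an acyl bromide and a ketene in one molecule; the other, `[CH2:10]=[O:7]`, is formaldehyde. The one product, `[O:1]=[C:9]1[CH:5]=[C:3](Br)[O:6][CH2:10][O:7]1`, is a six-membered ring of C3, C5, C9, O7, C10 and O6. Two bonds are new: O6-C10 links the acyl oxygen to the formaldehyde carbon, and C9-O7 links the ketene carbon to the formaldehyde oxygen. No bond is lost outright. O6-C3 drops to a single bond, C5-C9 drops to a single bond, C10-O7 drops to a single bond, and C3-C5 rises to a double bond. C10 ends as a methylene group between O6 and O7. Electronic energies in the gas phase are used throughout; reaction energies are differences between the separate, relaxed molecules of the two sides; only the level of the energy changes: the geometries are those of B3LYP-D3(BJ)/def2-SVP. For this step the calculation gives a reaction energy of -27.2 kcal/mol at M06-2X/def2-TZVP and of -24.6 kcal/mol at ωB97M-V/def2-TZVP; that is a shift of +2.6 kcal/mol. In this class, with 473 steps counted, the shift has its median at +1.9 kcal/mol; +1.2 kcal/mol to +2.5 kcal/mol holds eight of ten; this step is among those counted and lies over that span. With a further step of this class in hand, add 1.9 kcal/mol to its reaction energy at M06-2X/def2-TZVP to estimate the one at ωB97M-V/def2-TZVP, with a margin of 0.7 kcal/mol, that span's farthest reach from its median; the margin tells how well the one level can stand in for the other in this class, not how accurate either is. For this step the rule yields -27.2 kcal/mol plus 1.9 kcal/mol, that is -25.3 kcal/mol; the value computed at ωB97M-V/def2-TZVP is -24.6 kcal/mol; the difference, 0.7 kcal/mol, is inside the margin; since the margin is the span's longer side, a step beyond the end nearer the median can still lie inside it.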